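Question: which bonds have to be made and broken in `[CH:6]#[N+:2][NH-:9].C[C:1](C1CC1)=[CH2:8]>>C[C@@:1]1(C2CC2)[NH:9][N:2]=[CH:6][CH2:8]1`, and how high is the barrier of this step?

The step drawn here, read from left to right, is a 1,3-dipolar cycloaddition of a nitrile imine to an alkene.

The bonds to be made are C6-C8 and N9-C1, and no bond is broken outright. C6-N2 drops to a double bond. C8-C1 drops to a single bond. N2-N9 is drawn as a single bond on both sides.

The nitrile imine `[CH:6]#[N+:2][NH-:9]` is a chain of three heavy atoms, C6, N2 and N9. C6 carries one hydrogen and is joined to N2 by a triple bond. N2 carries the formal positive charge and no hydrogen. N9 carries the formal negative charge and one hydrogen. No other substituent stands on this chain.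

The alkene `[CH2:8]=[C:1](C)C1CC1` has C8 and C1 as the two carbons of its double bond. C8 is the methylene end, with two hydrogens. C1 has no hydrogen and bears a methyl group and a cyclopropyl group. The three-membered ring of that cyclopropyl group is drawn intact on both sides.

The carbon end of the chain, C6, meets the methylene end of the alkene, C8, and the nitrogen end, N9, meets the substituted carbon, C1. At the saddle point the reacting atoms form a ring of five atoms.

The product `C[C@:1]1(C2CC2)[CH2:8][CH:6]=[N:2][NH:9]1` holds a new five-membered ring, and both formal charges are gone: C1 is now a stereocentre bearing the methyl group, the cyclopropyl group, N9 and C8; N9 keeps its hydrogen; and C6, with its hydrogen, is the carbon of the double bond to N2.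

Electronic energies in the gas phase, barriers from the separated molecules; both levels on geometries from B3LYP-D3(BJ)/def2-SVP.

The barrier of this step: 10.0 kcal/mol at M06-2X/def2-TZVP; 8.7 kcal/mol at ωB97M-V/def2-TZVP; the move, -1.3 kcal/mol.

In its class, 173 steps computed alike, the same change comes to -1.2 kcal/mol in the median and to between -1.7 kcal/mol and -0.7 kcal/mol in eight of ten: this step lies inside that span.

A next step of this class computed alike: its barrier at M06-2X/def2-TZVP plus the class's median, give or take 0.5 kcal/mol, is what to expect at ωB97M-V/def2-TZVP: it held in eight of ten or more of these steps.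

For this step too the sum came within the allowance: 8.8 kcal/mol, 0.1 kcal/mol from its barrier at ωB97M-V/def2-TZVP; taken as it is, the barrier at M06-2X/def2-TZVP misses that at ωB97M-V/def2-TZVP by 1.3 kcal/mol; this step is one of the 173 steps counted.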